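`c1ccc([CH:6]=[N+:3]=[N-:7])cc1.FC(F)(F)[C:9]#[N:8]`

The ring of atoms in which the bonds change has five members at the saddle point, C6, N3, N7, N8 and C9, in the reaction `c1ccc([CH:6]=[N+:3]=[N-:7])cc1.FC(F)(F)[C:9]#[N:8]>>FC(F)(F)[C:9]1=[N:8][N:7]=[N:3][C@@H:6]1c1ccccc1`. As drawn, from left to right, this step is a 1,3-dipolar cycloaddition of a diazo compound to a nitrile.

The diazo compound `[N-:7]=[N+:3]=[CH:6]c1ccccc1` contributes a chain of three reacting atoms: C6, N3 and N7. C6 carries one hydrogen and a six-membered phenyl ring, and it is drawn with a double bond to N3. N3 bears a formal positive charge and has a second double bond, to the terminal atom N7, which bears a formal negative charge. The nitrile `[N:8]#[C:9]C(F)(F)F` contributes two reacting atoms: C9 and the terminal atom N8, joined by a triple bond and drawn with no formal charge. C9 also carries a trifluoromethyl group, whose carbon holds three fluorine atoms.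

The two ends of the chain, C6 and N7, pair with the two atoms of the triple bond, C9 and N8. The new bond C6-C9 forms between the two carbon atoms. The new bond N7-N8 forms between two nitrogen atoms in the same step. C6-N3 drops to a single bond. C9-N8 drops to a double bond. N7-N3 is drawn as a double bond in both the diazo compound and the product.

The product `FC(F)(F)[C:9]1=[N:8][N:7]=[N:3][C@@H:6]1c1ccccc1` is a neutral five-membered ring of two carbon and three nitrogen atoms, with no formal charge left on any nitrogen. Its new feature at C6 is a set of four different substituents: the hydrogen, the phenyl ring, N3 and C9. The product is drawn as one stereoisomer with that stereocentre at C6. Counted from the separated molecules; in this class two molecules meet at the saddle point; all at B3LYP-D3(BJ)/def2-SVP, geometries and harmonic frequencies too, as ideal gases at 298.15 K and 1 atm each. The Gibbs free energy of activation is the electronic barrier plus the changes in zero-point energy and thermal enthalpy, plus the entropy term, which is minus the temperature times the change in entropy. The barrier goes from 8.2 kcal/mol in electronic energy to 21.4 kcal/mol in free energy: by +13.2 kcal/mol. Two molecules become one unit at the saddle point, so free motion turns into vibration: the entropy term alone comes to +12.6 kcal/mol. In the 47 reactions counted for this class the median correction is +13.9 kcal/mol, four in five from +12.7 kcal/mol to +14.6 kcal/mol; here it lies inside that range. What to try on a further reaction of the class: add 13.9 kcal/mol, allow a margin of 1.2 kcal/mol; at least four cases in five stayed inside that. Here: 8.2 kcal/mol plus 13.9 kcal/mol makes 22.1 kcal/mol, against 21.4 kcal/mol computed: 0.7 kcal/mol apart, inside the margin.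

How often such an estimate holds was counted on some computed cases of the class; for further cases it may hold less often.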